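A: On seeing `C=CCCC(=C)CO`, the forecaster thought of a degenerate sigmatropic shift along a chain of six carbons. Read `OC[C:6]([CH2:5][CH2:2][CH:1]=[CH2:3])=[CH2:9]>>OC[C:6](=[CH2:5])[CH2:9][CH2:3][CH:1]=[CH2:2]`. C2-C5 breaks, C3-C9 forms. The hydroxymethyl group stands on C6.

B: And the two sides are the same molecule as drawn. What did the forecaster make of that?

A: The forecaster reasoned that reactant and product should be of essentially equal energy. It reasoned that the saddle point would therefore sit at the midpoint of the change. The two partial bonds were expected to be nearly equal in length.

B: Nearly, or exactly?

A: The forecaster expected the forming bond to be marginally the longer of the two. It reasoned that the hydroxymethyl group should pull the partial bonds slightly tighter than in the parent hydrocarbon. The hydroxyl itself was thought to be remote from the reacting atoms.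

B: The path asked for is the boat, with the six reacting atoms in a ring. How did that enter?

A: The forecaster argued that the boat should cost more than a chair and should have longer partial bonds. It also reasoned that folding a floppy chain into a cyclic array would cost entropy, and that this cost should add to the free energy barrier.

B: Then geometry before energy. Where does the bond that breaks begin?

A: The optimised path has a C2-C5 distance of 1.54 Å at the reactant end of the path. At the saddle point the calculation finds a C2-C5 distance of 2.16 Å at the transition state. On that length, the forecast of 2.12 Å for C2-C5 is 0.04 Å shorter than the calculated value and counts as a hit.

B: And the other partial bond?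

A: For the new bond the structure shows a C3-C9 distance of 2.17 Å. The forecast of 2.16 Å for C3-C9 is 0.01 Å shorter than the calculated value and counts as a hit. Further on comes a C3-C9 distance of 1.55 Å at the product end of the path.

B: Is it a true saddle point, and which motion does it carry?

A: It has a single imaginary frequency of 512i cm-1. Within that mode, of the stretching of the two forming and breaking bonds in the imaginary mode, C3-C9 makes up 51%.

B: Lengths say only so much. How far has the bonding changed?

A: A word on the scheme: the charges are IAO charges and the bond orders are of Wiberg's kind, in the IAO basis, at B3LYP-D3(BJ)/def2-SVP. The ring carries a C3-C9 bond order of 0.43 at the transition state and a C2-C5 bond order of 0.43. The allyl pieces show a C1-C2 bond order of 1.46 and a C5-C6 bond order of 1.43.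

B: And as progress?

A: C3-C9 has covered 44% of the way to its product bond order, and C2-C5 has covered 56% of the way to its product bond order. For the pair, the two forming and breaking bonds have made 50% of their change in bond order on average. As to where the saddle point lies, the blind forecast that the transition state would be central holds: the saddle point is central.

B: Does any charge build up at the termini?

A: The analysis puts C9 with a charge of -0.31 e at the reactant end of the path and C9 with a charge of -0.27 e at the transition state.

B: Now the energies. By what convention?

A: This one: unless something else is named, an energy here is a free energy (low modes after Grimme, 1 M) at ωB97M-V/def2-TZVP on geometries from B3LYP-D3(BJ)/def2-SVP in the gas phase, and a barrier is counted from the reactant at its lowest located minimum. The two sides are linked by a reaction energy in free energy (low modes after Grimme, 1 M) between the separate, relaxed molecules of the two sides at ωB97M-V/def2-TZVP//B3LYP-D3(BJ)/def2-SVP in the gas phase that comes to 0.0 kcal/mol.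

B: How high is the climb through the boat?

A: The computed path passes over a 44.5 kcal/mol barrier in free energy (low modes after Grimme, 1 M) above the reactant at its lowest located minimum at ωB97M-V/def2-TZVP//B3LYP-D3(BJ)/def2-SVP in the gas phase. For this height, the blind forecast of 42.0 kcal/mol for the barrier in free energy (low modes after Grimme, 1 M) above the reactant at its lowest located minimum at ωB97M-V/def2-TZVP//B3LYP-D3(BJ)/def2-SVP in the gas phase lies 2.5 kcal/mol under the calculated value.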